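I start with what is drawn. One molecule is `Fc1cccc([C:1]#[N+:5][O-:8])c1`. C1 carries a fluorinated phenyl ring, with the fluorine meta to C1. C1 is triply bonded to N5. N5 bears a formal positive charge and O8 a formal negative one. The other molecule is `C[C:7](F)=[CH2:3]`. C7 carries a methyl group and a fluorine. C3 is a bare methylene end.

Now the product, `C[C@:7]1(F)[O:8][N:5]=[C:1](c2cccc(F)c2)[CH2:3]1`. I go round its ring: C7, O8, N5, C1, C3, back to C7. That is a ring of five atoms as drawn. C7 holds the methyl group, the fluorine and O8.

I list the changes. C1-C3 forms. O8-C7 forms. So two bonds form, and none of the drawn bonds breaks outright. C1-N5 drops to a double bond. C3-C7 drops to a single bond. The formal charges on N5 and O8 are gone in the product.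

I move to the saddle point. There the reacting atoms form a ring of five atoms. The saddle point and the minima on both sides were optimised at B3LYP-D3(BJ)/def2-SVP in the gas phase. All other levels are single points on those geometries.

What is open now? How high is the barrier at the geometry's own level? What does each of the other levels give for it? What does the dispersion term do to it? And what do these levels give for the reaction energy?

I fix the convention before any energy: barriers are counted from the separated molecules; unless something else is named they are given in electronic energy, in the gas phase, at B3LYP-D3(BJ)/def2-SVP.

I begin at the geometry's own level, where the calculation finds a 9.3 kcal/mol barrier in electronic energy above the separated molecules at B3LYP-D3(BJ)/def2-SVP in the gas phase. I keep this functional and basis set and take the dispersion term out, which leaves a 15.6 kcal/mol barrier in electronic energy above the separated molecules at B3LYP/def2-SVP//B3LYP-D3(BJ)/def2-SVP in the gas phase. I turn to the other functional with the same basis set and obtain a 9.8 kcal/mol barrier in electronic energy above the separated molecules at PBE0-D3(BJ)/def2-SVP//B3LYP-D3(BJ)/def2-SVP in the gas phase. I then take the triple-zeta basis set, and the single points yield a 12.2 kcal/mol barrier in electronic energy above the separated molecules at PBE0-D3(BJ)/def2-TZVP//B3LYP-D3(BJ)/def2-SVP in the gas phase.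

Now the reaction energies, in the same order. The geometry's own level has a -51.1 kcal/mol reaction energy in electronic energy between the separate, relaxed molecules of the two sides at B3LYP-D3(BJ)/def2-SVP in the gas phase. With the dispersion term taken out I find a -45.1 kcal/mol reaction energy in electronic energy between the separate, relaxed molecules of the two sides at B3LYP/def2-SVP//B3LYP-D3(BJ)/def2-SVP in the gas phase. The third level in my order comes to a -57.7 kcal/mol reaction energy in electronic energy between the separate, relaxed molecules of the two sides at PBE0-D3(BJ)/def2-SVP//B3LYP-D3(BJ)/def2-SVP in the gas phase. The fourth one has a -54.6 kcal/mol reaction energy in electronic energy between the separate, relaxed molecules of the two sides at PBE0-D3(BJ)/def2-TZVP//B3LYP-D3(BJ)/def2-SVP in the gas phase.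

Only now the shifts of the barrier against the geometry's own level. On the dispersion term: at B3LYP-D3(BJ)/def2-SVP, in electronic energy, the D3(BJ) dispersion term lowers the barrier, counted from the separated molecules, by 6.3 kcal/mol. On the change of functional alone: in electronic energy in the gas phase, the change from B3LYP-D3(BJ)/def2-SVP to PBE0-D3(BJ)/def2-SVP//B3LYP-D3(BJ)/def2-SVP moves the barrier, counted from the separated molecules, by 0.5 kcal/mol, which counts as about the same. On the fourth level: in electronic energy in the gas phase, the change from B3LYP-D3(BJ)/def2-SVP to PBE0-D3(BJ)/def2-TZVP//B3LYP-D3(BJ)/def2-SVP raises the barrier, counted from the separated molecules, by 2.9 kcal/mol.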